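Let us put the step on the board and read it the way the forecaster did: `N(C(Cc1[cH:9][cH:6][c:4](cc1)OC(=O)N(C)C)=O)C1CCN(Cc2ccccc2)CC1.F[C:2](F)F>>C(=O)(CC1=CC=[C:4]([C@H:6]([CH:9]1)[C:2](F)(F)F)OC(=O)N(C)C)NC1CCN(CC1)Cc1ccccc1`. The forecaster thought first of the trifluoromethyl radical as a strongly electrophilic, pyramidal carbon radical. In kind, the step is an attack of a small carbon radical on a carbon of a six-membered aromatic ring.

What can we read off the drawing? The new bond C6-C2 forms at C6, a ring carbon with one hydrogen. C6 has two ring neighbours: C4, which carries the carbamate oxygen, and C9. In the drawn product C6-C9 drops to a single bond, and so does C4-C6, while C9 carries the unpaired electron.

Now the reasoning. The forecaster pictured a cyclohexadienyl radical, with spin shared over C9, C4 and the ring carbon opposite C6. The forecaster reasoned that the oxygen on C4 sits at a spin-bearing position and gives the forming radical some stabilisation and polar assistance. The forecaster thought this donation weaker than in a simple ether, with the carbamate carbonyl drawing the lone pair away. The forecaster judged that the strong new carbon-carbon bond would outweigh the cost to the ring and make the step clearly exothermic. The transition state should then be early, with the ring barely distorted and C6 only beginning to pyramidalise. The forecaster assumed very small intrinsic barriers for this radical on simple benzene rings. A polar match with a moderately electron-rich ring should lower the barrier further. Dispersion contact between the radical and this large substrate should offset part of the barrier. An early transition state should also leave the forming C6-C2 bond long.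

We need an energy scale now: the scale is gas-phase electronic energy, from the separate molecules. Both energies and geometries were computed with the neural network potential OrbMol v2.

How high is the climb? The calculation arrives at a barrier of 2.2 kcal/mol. The blind guess of 3.0 kcal/mol for the barrier proved 0.8 kcal/mol too high. Over the whole step we have a -23.2 kcal/mol reaction energy between the separated, relaxed molecules of both sides. The path was followed from one starting conformer.

Let us turn to the geometry and write the ring bonds at C6 in three columns. The left column holds C4-C6 at 1.38 Å in the path's first minimum and C6-C9 at 1.39 Å at the path's reactant end. The middle column holds C4-C6 at 1.41 Å in the transition state and C6-C9 at 1.41 Å in the transition structure. The right column holds C4-C6 at 1.50 Å at the path's end and C6-C9 at 1.50 Å in the path's last minimum.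

For the new bond we write C6-C2 at 1.54 Å at the product end, and beside it C6-C2 at 2.18 Å at the transition state. The guess of 2.32 Å for C6-C2 was 0.14 Å too long. The potential imitates ωB97M-V with def2-TZVPD. To match DFT on similar steps, the energy of the separated reactants was raised by four tenths of a kcal/mol.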